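Notes to self, reading the drawing for what sits at the reacting atoms: `C/[N:2]=[CH:3]/[CH:7]=[C:4](/c1ccoc1)[O:5][SiH:1](C)C>>C[N:2](/[CH:3]=[CH:7]\[C:4](c1ccoc1)=[O:5])[SiH:1](C)C`.

As drawn, from left to right, this step is a 1,5-shift of a silyl group from oxygen to nitrogen.

Left side, atom by atom. Si1 carries one hydrogen and two methyl groups, and its fourth bond goes to O5. O5 is singly bonded to C4. C4 bears the furan ring, attached through a ring carbon that is one atom removed from the ring oxygen, and C4 is double-bonded to C7. C7 carries one hydrogen and is singly bonded to C3. C3 also carries one hydrogen and is double-bonded to N2. N2 carries a methyl group and has no bond to silicon yet. So the reactant is a silyl enol ether at one end and an imine at the other, joined through C7 and C3. The open chain O5, C4, C7, C3, N2 has five atoms, with the silyl group on its oxygen end. Neither side of the drawing has a formal charge.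

Two bonds change at silicon: N2-Si1 forms and O5-Si1 breaks. Along the chain, C4-O5 rises to a double bond, N2-C3 drops to a single bond and C7-C4 drops to a single bond. The furan ring stays on C4, and none of its bonds is among those that change. Si1 keeps its hydrogen and both methyl groups, and N2 keeps its methyl group.

New in the product: N2 bears Si1, and O5 is the carbonyl oxygen of a ketone at C4. The drawn carbon-carbon double bond of the chain now joins C3 and C7.

Both barriers count from the reactant at its lowest located minimum, at B3LYP-D3(BJ)/def2-SVP in the gas phase, with geometries and harmonic frequencies of that level; in this class one molecule passes through the saddle point.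

Zero-point energy is what a molecule's vibrations keep at absolute zero; a barrier takes in its change from starting point to saddle point.

This reaction's barrier: 2.6 kcal/mol in electronic energy, 2.9 kcal/mol with zero-point energy; the correction is +0.3 kcal/mol.

Over 46 counted reactions of the class: a median of +0.5 kcal/mol, +0.3 kcal/mol to +0.9 kcal/mol for four in five.

What to try on a further reaction of the class: add 0.5 kcal/mol, allow a margin of 0.4 kcal/mol; at least four cases in five stayed inside that.

For this reaction the sum is 3.1 kcal/mol, the computed barrier 2.9 kcal/mol: a gap of 0.2 kcal/mol, inside the margin.

How often such an estimate holds was counted on some computed cases of the class; for further cases it may hold less often.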